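Which bonds change in `N#Cc1ccc([C@@H:4]2[CH2:5][C:8](=O)[CH2:6]2)cc1>>N#Cc1ccc([CH:4]=[CH2:6])cc1.O=[C:8]=[CH2:5]`, and what barrier does this step have in two kinds of calculation? Two bonds have to break, C4-C5 and C6-C8, while C5-C8 and C4-C6, single in the reactant, each rise to a double bond. The step drawn here, read from left to right, is a [2+2] cycloreversion of a cyclobutanone to a ketene and an alkene. The reactant carries one substituent on its four-membered ring, which runs from C4 to C5, on to C8, on to C6 and back to C4. C8 is the carbonyl carbon, with its oxygen outside the ring. C5 and C6 are the two methylene groups on either side of it. C4 stands across the ring from C8 and is the one ring carbon with a substituent: it bears one hydrogen and a benzene ring, and on that benzene ring a cyano group stands para to C4. None of the bonds of the cyano group or the benzene ring stands among those that change, and the reactant is neutral, with no formal charge on any atom. The two bonds that break lie opposite each other in the four-membered ring: C4-C5 joins the substituted carbon to one methylene group, and C6-C8 joins the other methylene group to the carbonyl carbon. The two methylene carbons therefore part company, C6 staying with C4 and C5 staying with C8. Two neutral molecules come out of the one reactant, and every hydrogen stays on its carbon. The alkene has a new vinyl group on the benzene ring, with C4 now bearing the ring and one hydrogen and C6 bearing two hydrogens. The ketene has C8 doubly bonded to its oxygen and to C5, which bears two hydrogens. The geometries come from B3LYP-D3(BJ)/def2-SVP; the barriers, electronic energies in the gas phase, count from the reactant at its lowest located minimum. This step's barrier reads 40.7 kcal/mol at B3LYP-D3(BJ)/def2-SVP and 37.5 kcal/mol at B3LYP-D3(BJ)/def2-TZVP, a move by -3.2 kcal/mol. Over 43 steps of the class, computed alike, that change has a median of -3.5 kcal/mol; its middle eight tenths run from -4.3 kcal/mol to -3.1 kcal/mol: this step lies inside that span. In eight of ten or more of these steps the class's median, added to the barrier at B3LYP-D3(BJ)/def2-SVP, gave the barrier at B3LYP-D3(BJ)/def2-TZVP to within 0.8 kcal/mol: on a next step of the class computed alike allow for that much. On this step itself 40.7 kcal/mol with the median added gives 37.2 kcal/mol, 0.3 kcal/mol from the 37.5 kcal/mol at B3LYP-D3(BJ)/def2-TZVP: within that allowance; without the median added the miss is 3.2 kcal/mol; this step is one of the 43 steps counted. On the same geometries the more reliable ωB97M-V/def2-TZVP gives this step a barrier of 50.0 kcal/mol.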